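What would somebody think on seeing `O=C1NCCCN1` set beside `[H][H]` and `[H]/N=C/CCN=C=O`? The forecaster thought of a costly fragmentation. It reasoned that two bonds to hydrogen would be given up for one new bond between the hydrogens. It argued that the ring bond from the carbonyl carbon to nitrogen would be lost as well, and that the delocalisation of the nitrogen lone pair into the carbonyl would go with it. In the forecaster's view the new double bonds of the imine and the isocyanate would not repay this. The products should therefore lie above the reactant, and the forecaster expected the barrier to be high on that ground and on the ground of four bonds changing at once.

From the same thought the forecaster inferred the look of the transition state. It reasoned that a transition state leading to such high-lying products should look like them, so the forecaster judged it late. The bond between the two hydrogens was expected to be largely made and stretched only slightly beyond its final length. The ring bond at the carbonyl carbon was expected to be stretched beyond any single bond, with imine and isocyanate already recognisable.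

What do the drawn structures themselves fix? With labels the reaction is `O=[C:8]1[NH:1][CH2:7]CC[NH:6]1>>[H][H].[H]/[N:1]=[CH:7]/CC[N:6]=[C:8]=O`. C7-H7 breaks, N6-H6 breaks, H7-H6 forms, and C8-N1 breaks, which opens the ring. The atoms N1, C7, H7, H6, N6 and C8 make up a ring of six at the saddle point. What must be known before any number is trusted is whose number it is.

The data set of Grambow, Pattanaik and Green gives the saddle point and the energies at B97-D3/def2-mSVP: electronic energies in the gas phase, each side as the set optimised it, the molecules of a side together as one complex. Ours, at B3LYP-D3(BJ)/def2-SVP on the set's geometries, are the bond orders (Wiberg, IAO basis), the IAO charges and any energy named at that level. The set checked that the motion of the imaginary mode fits the bonds that change, and it reports no path followed down from the saddle point.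

The first thing to ask is where the atoms stand. The calculation gives lengths of 0.87 Å for H7-H6 and 1.75 Å for C7-H7 and 1.52 Å for C8-N1 and 1.56 Å for N6-H6 at the transition state. A length says something only beside its reference. For the hydrogens the reference is an H7-H6 distance of 0.75 Å in the products' complex. For the ring bond it is a C8-N1 distance of 1.39 Å in the reactant, and for the two bonds to hydrogen the calculation gives a C7-H7 distance of 1.11 Å and an N6-H6 distance of 1.01 Å.

How much bonding do these distances carry? The calculation gives an H7-H6 bond order of 0.60 at the transition state and a C8-N1 bond order of 0.87. On the bonds around the ring: the bond order of C8-N1 at the transition state, 0.87, is larger than that of C7-H7, 0.26, and the bond order of N6-H6 at the transition state, 0.29, is smaller than that of C8-N1, 0.87. Expressed as shares of each bond's own change: C7-H7 stands at 73% of its change in bond order at the transition state, and N6-H6 stands at 68% of its change in bond order. On the hydrogens: H7-H6 stands at 61% of its change in bond order. On the ring bond: C8-N1 stands at 23% of its change in bond order. Set against one another, C7-H7 and N6-H6 are about equally far along at the transition state, and at the transition state, H7-H6 is further along than C8-N1. Over all four, on average the four forming and breaking bonds stand at 56% of their change in bond order at the transition state.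

Do the two neighbouring bonds to nitrogen show the change too? The calculation gives an N1-C7 bond order of 1.42 and a C8-N6 bond order of 1.27.

What kind of hydrogens meet at the saddle point? For H7 the calculation gives a charge of 0.11 e on H7 in the reactant and then a charge of -0.08 e on H7 at the transition state. For H6 it gives a charge of 0.27 e on H6 in the reactant and then a charge of 0.11 e on H6 at the transition state.

Only now the heights. The calculation gives a barrier above the reactant that comes to 78.6 kcal/mol. For the step as a whole it gives a 39.4 kcal/mol reaction energy. For the back reaction it gives a reverse barrier of 39.1 kcal/mol above the products' complex. A second look at the same geometries gives a barrier above the reactant at B3LYP-D3(BJ)/def2-SVP//B97-D3/def2-mSVP that comes to 91.2 kcal/mol.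

What became of each item of the forecast? On the height: the blind forecast of 80.0 kcal/mol for the barrier was 1.4 kcal/mol too high, which counts as a hit. On the two hydrogens: the blind forecast of 0.95 Å for H7-H6 at the transition state was 0.08 Å too long, which counts as a hit. On the ring bond: the forecast of 2.10 Å for C8-N1 was 0.58 Å too long. On the character of the saddle point: the blind forecast that the transition state would be late does not hold: the transition state is central.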